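Drawn out, the step is `CC[SiH2:2][O:7]/[CH:8]=[CH:6]\[C:9](C)=[O:4]>>CC[SiH2:2][O:4]/[C:9](C)=[CH:6]\[CH:8]=[O:7]`. Start with the groups on the left-hand side. Si2 carries an ethyl group and two hydrogens, and it sits on O7. O7 is joined to C8, a carbon with one hydrogen, and C8 is double-bonded to C6. C6 is joined to C9, which carries a methyl group and the carbonyl oxygen O4. On the right-hand side the same carbon chain is there, with the methyl group on C9, but Si2 sits on O4 and O7 is the aldehyde oxygen on C8. So O4-Si2 forms and O7-Si2 breaks. As drawn, C8-O7 and C9-C6 each rise to a double bond, while O4-C9 and C6-C8 each drop to a single bond.

The step drawn here, read from left to right, is a 1,5-shift of a silyl group between the two oxygens of a silyl enol ether of a 1,3-dicarbonyl compound.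

The forecaster reasoned that silicon would accept a fifth ligand readily. It pictured the two oxygens binding a five-coordinate silicon on the way across. The forecaster reasoned that the O4-Si2 contact would develop before the O7-Si2 bond loosened. The forecaster expected the two sides to lie close in energy, so the transition state should sit near the middle of the path. A single smooth stage through one transition state should carry the silyl group across, with no intermediate on the way. The forecaster assumed that a hypervalent silicon would set the height of the barrier.

Now to the path itself. For the energies from here on, unless something else is named, an energy here is an electronic energy at B3LYP-D3(BJ)/def2-SVP in the gas phase, and a barrier is counted from the minimum at the reactant end of the path. For the bonds at Si2, by bond order is meant the Wiberg bond order in the IAO basis.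

Take Si2 and its two oxygens, the atoms a bench chemist would circle on the drawing. In the calculation, at 25% of the stretch of the path in which the bonds change the electronic energy at B3LYP-D3(BJ)/def2-SVP in the gas phase is 2.7 kcal/mol above the minimum at the reactant end of the path, with O4-Si2 at 2.18 Å (bond order 0.24), O7-Si2 at 1.78 Å (0.63).

Where does the transition state lie? The transition state comes at 52% of the stretch of the path in which the bonds change.

The blind forecast that the transition state would be central holds: judged by how far the bond changes have come, the transition state is central.

How high is the pass? The climb comes out as a 5.9 kcal/mol barrier in electronic energy above the minimum at the reactant end of the path at B3LYP-D3(BJ)/def2-SVP in the gas phase. Right beside it stands a 5.9 kcal/mol barrier in electronic energy above the minimum at the reactant end of the path at ωB97M-V/def2-TZVP//B3LYP-D3(BJ)/def2-SVP in the gas phase. On the height of the barrier, the blind forecast of 20.0 kcal/mol for the barrier in electronic energy above the minimum at the reactant end of the path at B3LYP-D3(BJ)/def2-SVP in the gas phase was 14.1 kcal/mol too high.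

How many stages does the path have? The blind forecast that the path would run in one stage holds: the path has a single stage.

The forecast that O4-Si2 would change before O7-Si2 along the path stays open: the calculation does not settle it.

Back to O4-Si2 and O7-Si2 at the far side of the pass: at 99% of the stretch of the path in which the bonds change the electronic energy at B3LYP-D3(BJ)/def2-SVP in the gas phase is 0.8 kcal/mol above the minimum at the reactant end of the path, with O4-Si2 at 1.73 Å (bond order 0.68), O7-Si2 at 2.47 Å (0.13). The step as a whole carries a 0.4 kcal/mol reaction energy in electronic energy between the minima at the two ends of the path at B3LYP-D3(BJ)/def2-SVP in the gas phase.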